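`[BH3-:3][NH3+:9].CCC[C:1](COC)=[O:4]`

We start with four bonds on the board: H9-O4 and H3-C1 form, H9-N9 and B3-H3 break, in `[BH3-:3][NH3+:9].CCC[C:1](COC)=[O:4]>>[BH2:3][NH2:9].CCC[C@@H:1](COC)[OH:4]`. As drawn, from left to right, this step is a transfer of two hydrogens from an amine borane to a carbonyl group. Partner A is `[BH3-:3][NH3+:9]`, which bears B3, H3, H9 and N9, and partner B is `CCC[C:1](=[O:4])COC`, which bears C1 and O4. H3 sits on boron and H9 on nitrogen, and these two heavy atoms are bonded to each other. C1 is the carbonyl carbon, carrying a propyl chain and a methoxymethyl group, and the C1-O4 double bond drops to a single bond. Do the two hydrogens travel in one event or in separate ones? How far has each bond come at the saddle point? Which partner gives electrons?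

Let us start with the geometry. The saddle point has lengths of 1.31 Å for H9-O4 and 1.41 Å for H3-C1 and 1.18 Å for H9-N9 and 1.36 Å for B3-H3 at the transition state, and the mode that crosses it carries a single imaginary frequency of 926i cm-1. To follow each bond we need a yardstick: charges are IAO charges and bond orders are Wiberg bond orders in the IAO basis, at B3LYP-D3(BJ)/def2-SVP. Along the path the bonds change in one stage, and along the path H9-O4 and H9-N9 change together.

For the hydrogen moving between N9 and O4, we find an H9-N9 bond order of 0.56 at the transition state beside an H9-O4 bond order of 0.33. For the hydrogen moving between B3 and C1, we find a B3-H3 bond order of 0.54 beside an H3-C1 bond order of 0.40. At the transition state, H9-O4 and H9-N9 are about equally far along, and at the transition state, B3-H3 and H3-C1 are about equally far along. At the two remaining bonds we read a C1-O4 bond order of 1.33 at the transition state and a B3-N9 bond order of 0.93.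

Where does that place the saddle point? On average the four forming and breaking bonds stand at 39% of their change in bond order, and the saddle point is early.

And the electrons? In the flow of charge, partner A has given up 0.21 e of charge at the transition state, and partner B has taken up 0.21 e of charge at the transition state.

How high is this saddle point? The level is ωB97M-V/def2-TZVP//B3LYP-D3(BJ)/def2-SVP in the gas phase and the energies are given in electronic energy, unless something else is named; a barrier is counted from the separated molecules. The calculation gives a barrier of 5.9 kcal/mol in electronic energy above the separated molecules at ωB97M-V/def2-TZVP//B3LYP-D3(BJ)/def2-SVP in the gas phase.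

What does it cost to bend each partner into shape? The electronic distortion energy of partner A at B3LYP-D3(BJ)/def2-SVP in the gas phase, 22.9 kcal/mol, is larger than that of partner B, 16.5 kcal/mol. Against that stands an electronic interaction energy of -39.4 kcal/mol between the two distorted partners at the transition state at B3LYP-D3(BJ)/def2-SVP in the gas phase.

Where does the step end? It closes with a -22.2 kcal/mol reaction energy in electronic energy between the separate, relaxed molecules of the two sides at ωB97M-V/def2-TZVP//B3LYP-D3(BJ)/def2-SVP in the gas phase.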